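What could the forecaster see, and what not? It saw the reactant `C[O:7][CH:4](N)[C-:6]=[NH2+:3]`, the product `C[O:7]/[C:6]([NH2:3])=[CH:4]/N`, and the list of bonds that change. It saw no energy, no length and no bond order.

The drawn structures say this much. In the reactant, C4 bears the methoxy oxygen O7 and an amino group. Its neighbour C6 carries a formal negative charge and is doubly bonded to N3, which carries the formal positive charge. In the product the formal charges are gone and O7 stands on C6. C6-O7 forms and C4-O7 breaks. C4, C6 and O7 are the three reacting atoms, so the transition state holds a ring of three atoms.

How did the forecast run from there? The forecaster reasoned that a charge-separated species should lie well above its neutral isomer in the gas phase, so that the step should release much energy. It expected the amino group on C4 to assist the departure of the oxygen, and it expected C6 to act as a ready nucleophile. The forecaster thought that an alkoxy group should migrate reluctantly, which should keep the barrier from vanishing. From the expected release of energy and the push of the amino group, the forecaster concluded that the transition state should be early. The breaking bond was expected to be only somewhat stretched, and the forming bond was expected to be still long, the longer of the two.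

What has to be known first is the geometry of the saddle point. The calculation gives lengths of 1.90 Å for C6-O7 and 1.95 Å for C4-O7 at the transition state. For reference, the calculation places C4-O7 at 1.42 Å at the reactant end of the path and C6-O7 at 1.38 Å at the product end of the path.

How far have the two bonds changed there? A convention is needed: bond orders are Wiberg bond orders in the IAO basis and charges are IAO charges, at B3LYP-D3(BJ)/def2-SVP. By that count, C6-O7 has covered 43% of the way to its product bond order at the transition state, and C4-O7 has covered 66% of the way to its product bond order. On the pair as a whole, the two forming and breaking bonds have made 54% of their change in bond order on average.

What does the passage cost? Another convention: energies are given in electronic energy at ωB97M-V/def2-TZVP//B3LYP-D3(BJ)/def2-SVP in the gas phase, unless something else is named, and a barrier is counted from the minimum at the reactant end of the path. The calculation gives a 36.9 kcal/mol barrier in electronic energy above the minimum at the reactant end of the path at ωB97M-V/def2-TZVP//B3LYP-D3(BJ)/def2-SVP in the gas phase. For the whole step it gives a reaction energy of -29.7 kcal/mol in electronic energy between the minima at the two ends of the path at ωB97M-V/def2-TZVP//B3LYP-D3(BJ)/def2-SVP in the gas phase.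

Now the guesses, one by one. On the forming bond: the blind forecast of 2.12 Å for C6-O7 at the transition state came out 0.22 Å too long. On the breaking bond: the forecast of 1.82 Å for C4-O7 came out 0.13 Å too short, which counts as a hit. On the place of the saddle point along the path: the blind forecast that the transition state would be early does not hold: the transition state is central. On the height: the blind forecast of 13.0 kcal/mol for the barrier in electronic energy above the minimum at the reactant end of the path at ωB97M-V/def2-TZVP//B3LYP-D3(BJ)/def2-SVP in the gas phase came out 23.9 kcal/mol too low.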